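What can be read off `CC(C)(C)[C:9](=[O:3])/[CH:6]=[CH:8]\[O:4][SiH3:1]>>CC(C)(C)/[C:9]([O:3][SiH3:1])=[CH:6]/[CH:8]=[O:4]`, and what cannot? Si1 carries three hydrogens and stands on O4. O4 is bonded to C8, a carbon with one hydrogen, and C8 is joined by a double bond to C6. C6, also with one hydrogen, is bonded to C9, the carbonyl carbon, whose oxygen is O3 and whose other neighbour is a tert-butyl group. On the product side Si1 stands on O3, and O4 is a carbonyl oxygen on C8, which still carries its hydrogen. The tert-butyl group stays on C9, next to the oxygen that receives the silicon.

The step drawn here, read from left to right, is a 1,5-shift of a silyl group between the two oxygens of a silyl enol ether of a 1,3-dicarbonyl compound.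

The O3-Si1 bond forms and the O4-Si1 bond breaks. C8-O4 rises to a double bond and C9-C6 rises to a double bond, while O3-C9 drops to a single bond and C6-C8 drops to a single bond. That much is drawing. What the drawing leaves open is a number: how high is the saddle point between these two structures, and how much does that number depend on the level used to obtain it?

The saddle point and the minima on both sides were optimised at B3LYP-D3(BJ)/def2-SVP in gas phase, and every other level named here is a single point on those geometries. Barriers are counted from the reactant at its lowest located minimum; unless something else is named they are given in electronic energy, in the gas phase, at B3LYP-D3(BJ)/def2-SVP.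

A sceptic asks about the differences first and the barriers afterwards. What does a change of basis set alone do? Take one other basis set: going from B3LYP-D3(BJ)/def2-SVP to B3LYP-D3(BJ)/6-31G(d)//B3LYP-D3(BJ)/def2-SVP, in electronic energy in the gas phase, moves the barrier, counted from the reactant at its lowest located minimum, by 0.7 kcal/mol, which counts as about the same. A second basis set needs its own check: going from B3LYP-D3(BJ)/def2-SVP to B3LYP-D3(BJ)/def2-TZVP//B3LYP-D3(BJ)/def2-SVP, in electronic energy in the gas phase, moves the barrier, counted from the reactant at its lowest located minimum, by 0.4 kcal/mol, which counts as about the same. And what happens when the functional itself is exchanged? The next three levels each carry a functional other than the geometry's own. For the first of them, going from B3LYP-D3(BJ)/def2-SVP to M06-2X/6-31G(d)//B3LYP-D3(BJ)/def2-SVP, in electronic energy in the gas phase, moves the barrier, counted from the reactant at its lowest located minimum, by 0.4 kcal/mol, which counts as about the same. For the second, going from B3LYP-D3(BJ)/def2-SVP to PBE0-D3(BJ)/def2-TZVP//B3LYP-D3(BJ)/def2-SVP, in electronic energy in the gas phase, lowers the barrier, counted from the reactant at its lowest located minimum, by 1.1 kcal/mol. For the third, going from B3LYP-D3(BJ)/def2-SVP to ωB97X-D/def2-SVP//B3LYP-D3(BJ)/def2-SVP, in electronic energy in the gas phase, moves the barrier, counted from the reactant at its lowest located minimum, by 0.3 kcal/mol, which counts as about the same.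

A difference says nothing of the height it is taken from. What, then, are the barriers themselves? Beginning at the geometry's own level and keeping the order of levels used so far, with the saddle point and the minima on both sides kept as optimised at B3LYP-D3(BJ)/def2-SVP, the barrier in electronic energy above the reactant at its lowest located minimum in the gas phase comes to 4.8 kcal/mol at B3LYP-D3(BJ)/def2-SVP, 4.1 kcal/mol at B3LYP-D3(BJ)/6-31G(d), 5.2 kcal/mol at B3LYP-D3(BJ)/def2-TZVP, 4.4 kcal/mol at M06-2X/6-31G(d), 3.7 kcal/mol at PBE0-D3(BJ)/def2-TZVP and 5.1 kcal/mol at ωB97X-D/def2-SVP.

One question remains for the two ends of the step: where does the product stand against the reactant? The calculation finds a -0.1 kcal/mol reaction energy in electronic energy between the reactant and the product, each at its lowest located minimum at B3LYP-D3(BJ)/def2-SVP in the gas phase. The two other basis sets bring a -0.2 kcal/mol reaction energy in electronic energy between the reactant and the product, each at its lowest located minimum at B3LYP-D3(BJ)/6-31G(d)//B3LYP-D3(BJ)/def2-SVP in the gas phase and a -0.2 kcal/mol reaction energy in electronic energy between the reactant and the product, each at its lowest located minimum at B3LYP-D3(BJ)/def2-TZVP//B3LYP-D3(BJ)/def2-SVP in the gas phase. Exchanging the functional brings a -0.2 kcal/mol reaction energy in electronic energy between the reactant and the product, each at its lowest located minimum at M06-2X/6-31G(d)//B3LYP-D3(BJ)/def2-SVP in the gas phase and a -0.1 kcal/mol reaction energy in electronic energy between the reactant and the product, each at its lowest located minimum at PBE0-D3(BJ)/def2-TZVP//B3LYP-D3(BJ)/def2-SVP in the gas phase. Last comes a 0.1 kcal/mol reaction energy in electronic energy between the reactant and the product, each at its lowest located minimum at ωB97X-D/def2-SVP//B3LYP-D3(BJ)/def2-SVP in the gas phase.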